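Exam question: trace the ring closure drawn below along its path, and state where the transition state lies, how high it stands and how the two ends of the path compare in energy.

At the reactant end of the path the structure is `CC(=O)OC[N+:1]([CH-:3][CH:9]=[CH2:2])=[CH2:5]`. N1 carries a formal positive charge and has three carbon neighbours: C5, a methylene end joined to it by a double bond; C3, which carries a formal negative charge; and a methylene carbon that leads through an oxygen to the acetyl part of the ester group. From C3 the chain runs on to C9, and C9 is joined by a double bond to C2, another methylene end. Read along the atoms C5, N1, C3, C9 and C2, this is an open chain of five atoms, and its two ends, C5 and C2, share no bond.

The whole change is `CC(=O)OC[N+:1]([CH-:3][CH:9]=[CH2:2])=[CH2:5]>>CC(=O)OC[N:1]1[CH:3]=[CH:9][CH2:2][CH2:5]1`. The step drawn here, read from left to right, is a 1,5-electrocyclisation of a C-vinyl azomethine ylide.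

The drawn product holds a five-membered ring that contains the nitrogen. C5-C2 is the new bond. C3-C9 rises to a double bond, C9-C2 drops to a single bond, and N1-C5 drops to a single bond. The formal charges on N1 and C3 are gone on the right side of the drawing.

Charges are IAO charges and bond orders are Wiberg bond orders in the IAO basis. The level is B3LYP-D3(BJ)/def2-SVP in the gas phase and the energies are given in electronic energy, unless something else is named; a barrier is counted from the minimum at the reactant end of the path.

The bond to watch along the path is C5-C2, between the two chain ends: at 1% of the stretch of the path in which the bonds change the electronic energy at B3LYP-D3(BJ)/def2-SVP in the gas phase is 4.9 kcal/mol above the minimum at the reactant end of the path, with C5-C2 at 2.84 Å (bond order 0.23).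

Where does the transition state lie? The transition state comes at 33% of the stretch of the path in which the bonds change. How high does it stand? The calculation gives a barrier of 9.4 kcal/mol in electronic energy above the minimum at the reactant end of the path at B3LYP-D3(BJ)/def2-SVP in the gas phase. Beside it stands a barrier of 8.1 kcal/mol in electronic energy above the minimum at the reactant end of the path at ωB97M-V/def2-TZVP//B3LYP-D3(BJ)/def2-SVP in the gas phase. How far has the bond change come at that point? Judged by how far the bond change has come at the transition state, 31% (under 40% early, over 60% late), the transition state is early; the per cent of the stretch says where it lies on the way, which is another measure. Along the path the bonds change in one stage.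

At which point of the stretch is C5-C2 midway through its change? C5-C2 reaches half of its change at 47% of the stretch of the path in which the bonds change. Look once more at C5 and C2: at 49% of the stretch of the path in which the bonds change the electronic energy at B3LYP-D3(BJ)/def2-SVP in the gas phase is 6.7 kcal/mol above the minimum at the reactant end of the path, with C5-C2 at 2.31 Å (bond order 0.62).

The point at 49% of that stretch is not the path's end: its energy stands 49.1 kcal/mol above the minimum at the product end of the path. The step comes with a reaction energy in electronic energy between the minima at the two ends of the path at B3LYP-D3(BJ)/def2-SVP in the gas phase that comes to -42.4 kcal/mol.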